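In `C[C:7]1=[CH:3][CH2:12][CH2:13][CH:4]=[C:8]1c1ccco1.[CH2:2]=[CH2:6]>>C[c:7]1[cH:3][cH:12][cH:13][cH:4][c:8]1-c1ccco1.[CH3:2][CH3:6]`, the six-membered ring on the left carries a methyl group on C7 and a furan ring on C8. The step drawn here, read from left to right, is a transfer of two hydrogens from a dihydroarene to an alkene, drawn as one step. C7 and C8 are neighbours in the ring, and each belongs to a ring double bond: C7-C3 on one side, C4-C8 on the other. C3 and C4 each bear one hydrogen. Between them stand the two saturated ring carbons C12 and C13, bonded to each other and bearing two hydrogens apiece; H12 on C12 and H13 on C13 are the two that are transferred. The second molecule is ethene, with C2 and C6 joined by a double bond and two hydrogens on each carbon. H12-C12 and C13-H13 break, and H12-C2 and H13-C6 form, so each alkene carbon receives one hydrogen. C2-C6 drops to a single bond, which gives ethane. In the ring, C12-C13, C12-C3 and C13-C4 gain double-bond character. C7-C3 and C4-C8, drawn double in the reactant, become bonds of the new benzene ring, in which C12 and C13 each bear one hydrogen. Harmonic frequencies, geometries and energies all come from B3LYP-D3(BJ)/def2-SVP, gas phase; both barriers are heights above the separated molecules; throughout this class two molecules meet at the saddle point. A barrier with zero-point energy is the electronic barrier plus the change in the energy that vibrations retain at absolute zero. The electronic barrier of this step, 23.8 kcal/mol, becomes 21.4 kcal/mol with zero-point energy: the correction amounts to -2.4 kcal/mol. 50 steps counted for the class: a median correction of -3.1 kcal/mol, four in five between -3.6 kcal/mol and -2.4 kcal/mol; this step's correction lies at the upper end of that range. To estimate a further step of this class, take 3.1 kcal/mol off its electronic barrier and expect to be within 0.7 kcal/mol, as for at least four in five counted steps. 23.8 kcal/mol less 3.1 kcal/mol leaves 20.7 kcal/mol; computed: 21.4 kcal/mol; the gap, 0.7 kcal/mol, lies inside the margin. This step's electronic barrier is better taken from ωB97M-V/def2-TZVP, which on the same geometries gives 34.9 kcal/mol.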